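`CC(=O)[N-:1]/[N+:3](C)=[N:2]/C.C[C:7](CC#N)=[CH2:5]`

Acetyl on N1, methyl on N3 and on N2, and on the alkene a methyl and a cyanomethyl group at C7, with hydrogens alone at C5: these groups can be read straight off the reaction as drawn, `CC(=O)[N-:1]/[N+:3](C)=[N:2]/C.C[C:7](CC#N)=[CH2:5]>>CC(=O)[N:1]1[N:3](C)[N:2](C)[C@@:7](C)(CC#N)[CH2:5]1`. As drawn, from left to right, this step is a 1,3-dipolar cycloaddition of an azimine to an alkene.

The azimine, `CC(=O)[N-:1]/[N+:3](C)=[N:2]/C`, is an open chain of three nitrogen atoms with N3 in the middle. As drawn, N1 carries the formal negative charge and is bonded to the carbonyl carbon of the acetyl group. N3 carries the formal positive charge and a methyl group, and a double bond joins it to N2, which bears a methyl group of its own. The alkene, `C[C:7](CC#N)=[CH2:5]`, has its double bond between C7 and C5. C5 is a methylene end with two hydrogens and no carbon substituent. C7 carries a methyl group and a cyanomethyl group, whose methylene carbon stands between C7 and the cyano group.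

Two bonds form in this step, each joining an end of the nitrogen chain to a carbon of the alkene: N2-C7 and N1-C5. N2-N3 drops to a single bond, and C7-C5 drops to a single bond. The saddle point of this step has the endo shape.

The product, `CC(=O)[N:1]1[N:3](C)[N:2](C)[C@@:7](C)(CC#N)[CH2:5]1`, contains a new saturated five-membered ring of three adjacent nitrogen atoms and two carbon atoms, and the formal charges of the azimine are gone. C7, now bonded to N2 and C5 beside its methyl and cyanomethyl groups, is a stereocentre, and C5 is a methylene group between N1 and C7.

Counted from the separated molecules: electronic energies, gas phase, geometries from B3LYP-D3(BJ)/def2-SVP throughout. Between M06-2X/def2-TZVP and ωB97M-V/def2-TZVP this step's barrier moves by -0.4 kcal/mol: from 14.0 kcal/mol to 13.6 kcal/mol. Among the 154 steps of its class computed alike the median move is -0.6 kcal/mol; between -1.4 kcal/mol and +0.2 kcal/mol lie eight of ten: this step lies inside that span. A next step of this class computed alike: its barrier at M06-2X/def2-TZVP plus the class's median, give or take 0.8 kcal/mol, is what to expect at ωB97M-V/def2-TZVP: it held in eight of ten or more of these steps. On this step itself 14.0 kcal/mol with the median added gives 13.4 kcal/mol, 0.2 kcal/mol from the 13.6 kcal/mol at ωB97M-V/def2-TZVP: within that allowance.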